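Step to keep in mind, read straight from the drawing: `CCC[C:1]#[N+:5][N-:6][C:2](OC)=[O:3]>>CCC[c:1]1[n:5][n:6][c:2](OC)[o:3]1`. On the left, C1 carries a propyl chain and is triple-bonded to N5; N5 has the formal plus charge and its neighbour N6 the formal minus. N6 is bonded to C2, the carbonyl carbon, which also holds a methoxy group and is double-bonded to O3. The step drawn here, read from left to right, is a ring closure of an N-acyl nitrile imine to a 1,3,4-oxadiazole. The ring closes through the carbonyl oxygen of the alkoxycarbonyl group on nitrogen, not through that group's alkoxy oxygen. The reactant is a single open-chain molecule with no net charge. The product is a single neutral molecule with a five-membered ring, running O3, C1, N5, N6, C2 and back to O3, with the two nitrogens side by side and the oxygen between the two carbons. One new bond appears on the product side: C1-O3, which closes the ring. No link between two atoms is gone; the other differences lie in how the bonds are drawn. C2-O3 drops to a single bond. N6-C2 rises to a double bond. C1-N5, triple on the left, is double on the right once the ring is written with alternating bonds. The formal charges on N5 and N6 are absent from the product. Electronic energies in the gas phase are used throughout; one set of geometries, optimised at B3LYP-D3(BJ)/def2-SVP, serves both levels; by reaction energy is meant the difference between the reactant and the product, each at its lowest located minimum. At M06-2X/def2-TZVP this step's reaction energy is -25.4 kcal/mol; at ωB97M-V/def2-TZVP it is -28.6 kcal/mol; that is a shift of -3.2 kcal/mol. Among the 134 steps counted for this class, the median shift is -3.3 kcal/mol, with eight of ten between -3.6 kcal/mol and -3.1 kcal/mol; among those counted, this step lies inside that span. As to a further step of the class, the class's rule gives that step's reaction energy at ωB97M-V/def2-TZVP as the one at M06-2X/def2-TZVP less 3.3 kcal/mol, usually to within 0.3 kcal/mol (how far that span reaches from its median); the margin tells how well the one level can stand in for the other in this class, not how accurate either is. On this step: -25.4 kcal/mol less 3.3 kcal/mol gives -28.7 kcal/mol; at ωB97M-V/def2-TZVP the calculation gives -28.6 kcal/mol; the difference, 0.1 kcal/mol, is inside the margin; without the median shift the two values lie 3.2 kcal/mol apart.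

How often such an estimate holds was counted on some computed cases of the class; for further cases it may hold less often.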